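Read from `C[C:5](=[O:7])[C@H:9](c1ccoc1)[SiH:3](C)C>>C/[C:5]([O:7][SiH:3](C)C)=[CH:9]/c1ccoc1`, the bond to be made is Si3-O7 and the bond to be broken is Si3-C9.

As drawn, from left to right, this step is a 1,3-shift of a silyl group from carbon to oxygen.

What is the molecule on the left? It is a ketone. C5 carries a methyl group, a double bond to O7 and a single bond to C9. C9 is a stereocentre as drawn, and it carries one hydrogen, Si3 and a furan ring, joined through a ring carbon that is not next to the ring oxygen. Si3 carries, besides C9, one hydrogen and two methyl groups.

What is the molecule on the right? It is a silyl enol ether. O7 links C5 to Si3. C5 carries the methyl group and a double bond to C9, and C9 carries one hydrogen and the furan ring. The drawing puts the furan ring and the methyl group on opposite sides of that double bond.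

What changes at the reacting atoms? Si3 passes from C9 to O7. C9-C5 rises to a double bond, and C5-O7 drops to a single bond. The stereocentre at C9 is gone on the product side. Neither side carries a formal charge.

Both levels are run on one set of geometries, from B3LYP-D3(BJ)/def2-SVP; reaction energies are differences between the reactant and the product, each at its lowest located minimum; the energies are electronic, in the gas phase.

At B3LYP-D3(BJ)/def2-SVP this step's reaction energy is -11.3 kcal/mol; at ωB97M-V/def2-TZVP it is -12.4 kcal/mol, a shift of -1.1 kcal/mol.

For this class (203 counted steps), shifts run from -2.6 kcal/mol to -0.4 kcal/mol in eight cases of ten, with a median of -1.8 kcal/mol; this step is among those counted and lies inside that span.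

As to a further step of the class, the estimate of the reaction energy at ωB97M-V/def2-TZVP is the value at B3LYP-D3(BJ)/def2-SVP less 1.8 kcal/mol, with a margin of 1.4 kcal/mol, that span's farthest reach from its median; the margin tells how well the one level can stand in for the other in this class, not how accurate either is.

For this step the rule yields -11.3 kcal/mol less 1.8 kcal/mol, that is -13.1 kcal/mol; the calculation at ωB97M-V/def2-TZVP has -12.4 kcal/mol; the difference, 0.7 kcal/mol, is inside the margin.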